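The forecaster pictured a diene and an alkene held in one chain. The step as drawn is `CO[C:3](=[CH2:9])/[CH:5]=[CH:8]/COC/[CH:2]=[CH:1]/C>>CO[C:3]1=[CH:5][C@H:8]2COC[C@@H:2]2[C@@H:1](C)[CH2:9]1`. As drawn, from left to right, this step is an intramolecular Diels-Alder reaction. The diene runs through C9, C3, C5 and C8, and a methoxy group sits on C3. The alkene is made of C2 and C1, and a methyl group sits on C1. A three-atom tether of a methylene, an ether oxygen and a second methylene joins C8 to C2. Two bonds form, C9-C1 and C8-C2. The drawn product holds a six-membered carbocycle fused to a five-membered ring with the oxygen in it. In that product C3-C5 has risen to a double bond, while C9-C3, C5-C8 and C1-C2 have each dropped to a single bond.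

The forecaster reasoned that the methoxy group on C3 would make the diene electron-rich, with the largest donor character at C9. It judged the alkene essentially unactivated because only a methyl group stood on C1. It reasoned that the orbital gap would be moderate and that the barrier should be that of a thermal cycloaddition lacking a strong acceptor. The tether was thought to make it cheaper to bring the partners together. Forming the five-membered ring should add some cost in return. The forecaster concluded from these points that the barrier would be of ordinary height for a thermal step of this kind, and it named a figure. The forecaster expected the two forming bonds to be unequal in length. It argued that the short linker would keep C8 and C2 close, so that C8-C2 should be relatively short. It thought that the methyl group on C1 and the electronic bias would make C9-C1 lag, and that this bond should be noticeably longer. The forecaster judged that the geometry would be intermediate between reactant and product, with a central transition state.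

How high is the climb? Here the level is ωB97M-V/def2-TZVP//B3LYP-D3(BJ)/def2-SVP in the gas phase, energies are told in electronic energy and a barrier is measured from the reactant at its lowest located minimum, save where something else is named. The saddle point in the calculation, with its trans ring fusion, has a single imaginary frequency of 471i cm-1. For the height of that saddle point, the barrier in electronic energy above the reactant at its lowest located minimum in the gas phase, always with the saddle point and the minima on both sides as optimised at B3LYP-D3(BJ)/def2-SVP, comes to 27.0 kcal/mol at B3LYP-D3(BJ)/def2-SVP, 28.6 kcal/mol at B3LYP-D3(BJ)/def2-TZVP, 24.8 kcal/mol at PBE0-D3(BJ)/def2-SVP, 31.2 kcal/mol at ωB97X-D/6-311+G(d,p) and 31.3 kcal/mol at ωB97M-V/def2-TZVP. The blind forecast of 26.0 kcal/mol for the barrier in electronic energy above the reactant at its lowest located minimum at ωB97M-V/def2-TZVP//B3LYP-D3(BJ)/def2-SVP in the gas phase lies 5.3 kcal/mol under the calculated value. The step as a whole comes out with a -36.8 kcal/mol reaction energy between the reactant and the product, each at its lowest located minimum, in electronic energy at ωB97M-V/def2-TZVP//B3LYP-D3(BJ)/def2-SVP in the gas phase.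

What do the forming bonds look like at the top of the climb? The optimised saddle point has a C9-C1 distance of 2.31 Å at the transition state. The forecast of 2.45 Å for C9-C1 is 0.14 Å longer than the calculated value and counts as a hit. The other forming bond stands at a C8-C2 distance of 2.14 Å, and the forecast of 2.15 Å for C8-C2 is 0.01 Å longer than the calculated value and counts as a hit. The finished ring has a C9-C1 distance of 1.55 Å at the product end of the path and a C8-C2 distance of 1.53 Å.

How far have the bonds come in electronic terms? Bond orders are Wiberg bond orders in the IAO basis and charges are IAO charges, at B3LYP-D3(BJ)/def2-SVP. The two forming bonds carry a bond order of 0.35 for C9-C1 at the transition state and a bond order of 0.37 for C8-C2. The diene carbons show a bond order of 1.45 for C9-C3, a bond order of 1.31 for C3-C5 and a bond order of 1.47 for C5-C8. The alkene stands at a bond order of 1.47 for C1-C2. C9-C1 has covered 35% of the way to its product bond order, and C8-C2 has covered 38% of the way to its product bond order. Along the path the bonds change in one stage. The two forming bonds have made 37% of their change in bond order on average at the transition state. As to the place of the saddle point on the path, the blind forecast that the transition state would be central does not hold: the transition state is early.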